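`Br[C:9]#[N+:6][O-:4].C/[CH:1]=[CH:3]/c1cccc(C(F)(F)F)c1`

Five atoms make up the ring in which the bonds change: O4, N6 and C9 of one partner, C1 and C3 of the other. The step as drawn is `Br[C:9]#[N+:6][O-:4].C/[CH:1]=[CH:3]/c1cccc(C(F)(F)F)c1>>C[C@@H:1]1[O:4][N:6]=[C:9](Br)[C@H:3]1c1cccc(C(F)(F)F)c1`. The step drawn here, read from left to right, is a 1,3-dipolar cycloaddition of a nitrile oxide to an alkene. C9 carries the bromine, C3 carries the aryl ring with its trifluoromethyl group, and C1 carries the methyl group. Two bonds form, C9-C3 and O4-C1, while C3-C1 drops to a single bond and N6-C9 drops from a triple to a double bond. The product is a five-membered ring that keeps the bromine on C9.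

One saddle point lies between these two ends, and as a synthetic chemist I want to know what a quoted barrier for it actually stands for. Which kind of energy is meant? Where does the count start? How far does the number move when either choice changes?

The setting, unless another is named: electronic energy, ωB97M-V/def2-TZVP//B3LYP-D3(BJ)/def2-SVP, the gas phase, with a barrier measured from the separated molecules. On that footing the calculation gives a barrier of 8.8 kcal/mol at ωB97M-V/def2-TZVP//B3LYP-D3(BJ)/def2-SVP in the gas phase, in electronic energy, above the separated molecules. That is the bare figure, and the next questions take one correction at a time. With zero-point energy in the count, the same saddle point has a barrier of 9.3 kcal/mol at ωB97M-V/def2-TZVP//B3LYP-D3(BJ)/def2-SVP in the gas phase, in electronic energy with zero-point energy, above the separated molecules. The enthalpy version is a barrier of 8.6 kcal/mol at ωB97M-V/def2-TZVP//B3LYP-D3(BJ)/def2-SVP in the gas phase, in enthalpy, above the separated molecules.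

The quantity that goes into a rate is the gap between the starting point and the transition state, with the thermal terms counted in. Its plain harmonic form is a barrier of 21.2 kcal/mol at ωB97M-V/def2-TZVP//B3LYP-D3(BJ)/def2-SVP in the gas phase, in free energy (harmonic, 1 atm), above the separated molecules. The treatment of low modes brings a barrier of 21.9 kcal/mol at ωB97M-V/def2-TZVP//B3LYP-D3(BJ)/def2-SVP in the gas phase, in free energy (low modes after Grimme, 1 atm), above the separated molecules. Then comes the standard state, and here the harmonic treatment has a barrier of 19.3 kcal/mol at ωB97M-V/def2-TZVP//B3LYP-D3(BJ)/def2-SVP in the gas phase, in free energy (harmonic, 1 M), above the separated molecules. With the low modes treated as well, the calculation arrives at a barrier of 20.0 kcal/mol at ωB97M-V/def2-TZVP//B3LYP-D3(BJ)/def2-SVP in the gas phase, in free energy (low modes after Grimme, 1 M), above the separated molecules.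

Every figure so far starts from the separated molecules. The two partners can also sit together as a complex at the reactant end of the path, and that minimum is a second place to start. From the complex, the count yields a barrier of 15.6 kcal/mol at ωB97M-V/def2-TZVP//B3LYP-D3(BJ)/def2-SVP in the gas phase, in electronic energy, above the complex of the two partners. The enthalpy count from there stands at a barrier of 14.4 kcal/mol at ωB97M-V/def2-TZVP//B3LYP-D3(BJ)/def2-SVP in the gas phase, in enthalpy, above the complex of the two partners. In free energy, that same start gives a barrier of 16.2 kcal/mol at ωB97M-V/def2-TZVP//B3LYP-D3(BJ)/def2-SVP in the gas phase, in free energy (low modes after Grimme, 1 M), above the complex of the two partners.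

Where does the step lead? Once the ring has closed, the path reaches the product minimum. The step has a reaction energy of -50.7 kcal/mol at ωB97M-V/def2-TZVP//B3LYP-D3(BJ)/def2-SVP in the gas phase, in electronic energy, between the minima at the two ends of the path. Its companion figure is a reaction energy of -40.3 kcal/mol at B3LYP-D3(BJ)/def2-SVP in the gas phase, in electronic energy, between the minima at the two ends of the path.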